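How high is the climb when the silyl group in `C[C:9](=[O:5])[N:8](C)[SiH2:4]c1ccc(Cl)cc1>>C/[C:9]([O:5][SiH2:4]c1ccc(Cl)cc1)=[N:8]\C` moves from N8 to O5, and where along the way does the transition state lie?

A good question, and we can work through it slowly, starting from the drawing. The bonds that have to be made and broken are these: Si4-O5 forms and Si4-N8 breaks. Now read the two structures side by side, atom by atom. On the left, Si4 carries two hydrogens, a chlorophenyl ring and N8. N8 carries a methyl group and is joined to C9. C9 carries another methyl group and is double-bonded to O5. On the right, Si4 carries the same two hydrogens and the same ring, and O5 has taken the place of N8. N8 keeps its methyl group, C9 keeps its own, and C9 stays joined to both N8 and O5. The ring and its chlorine stand outside the two bonds named above. In the drawing, N8-C9 rises to a double bond and C9-O5 drops to a single bond. Si4 therefore travels across the three atoms N8, C9 and O5, and each of those atoms stays in the molecule.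

The step drawn here, read from left to right, is a 1,3-shift of a silyl group from nitrogen to oxygen.

Here are the conventions for everything that comes next. The setting, unless another is named: electronic energy, B3LYP-D3(BJ)/def2-SVP, the gas phase, with a barrier measured from the minimum at the reactant end of the path. Bond orders are Wiberg bond orders in the IAO basis. The path runs in one stage.

Now walk the path from the reactant end. Keep your eye on Si4 and the two atoms it moves between, O5 and N8. 50% into the stretch of the path in which the bonds change, the electronic energy at B3LYP-D3(BJ)/def2-SVP in the gas phase stands at 14.3 kcal/mol above the minimum at the reactant end of the path; Si4-O5 is 1.92 Å long (bond order 0.46), Si4-N8 is 2.03 Å long (0.45).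

Where does the transition state lie? The transition state is reached at 51% of the stretch of the path in which the bonds change.

And by the bond orders of the two changing bonds, where does it stand? The two forming and breaking bonds have made 55% of their change in bond order at the transition state, on average: by that measure (under 40% early, over 60% late) it is central; where it lies on the way, in per cent of the stretch, is another measure.

How high is the barrier? The calculation puts the step at a 14.3 kcal/mol barrier in electronic energy above the minimum at the reactant end of the path at B3LYP-D3(BJ)/def2-SVP in the gas phase. Beside it stands an 11.9 kcal/mol barrier in electronic energy above the minimum at the reactant end of the path at ωB97M-V/def2-TZVP//B3LYP-D3(BJ)/def2-SVP in the gas phase.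

Look again at Si4, O5 and N8. 76% into the stretch of the path in which the bonds change, the electronic energy at B3LYP-D3(BJ)/def2-SVP in the gas phase stands at 11.3 kcal/mol above the minimum at the reactant end of the path; Si4-O5 is 1.78 Å long (bond order 0.64), Si4-N8 is 2.30 Å long (0.22).

From the point at 76% of that stretch the energy has 5.7 kcal/mol yet to fall to the minimum at the product end of the path. Computed, the step has a 5.6 kcal/mol reaction energy in electronic energy between the minima at the two ends of the path at B3LYP-D3(BJ)/def2-SVP in the gas phase.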